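What exactly is drawn? `C[Si](C)(C)O/[CH:6]=[CH:4]/[CH2:2][B:8](C)C>>C[Si](C)(C)O[C@H:6]([B:8](C)C)[CH:4]=[CH2:2]` On the left, B8 carries two methyl groups and is bonded to the methylene carbon C2. C6, at the other end of the three-carbon chain, carries the silyloxy group, and C4 lies between them. On the right, B8 is bonded to C6, the carbon that bears that oxygen, and C2 has become a terminal methylene end. B8-C6 forms and B8-C2 breaks. C4-C6 drops to a single bond, and C2-C4 rises to a double bond.

The step drawn here, read from left to right, is a 1,3-borotropic shift of an allylboron compound.

What might the structures alone suggest? The forecaster reasoned that the reactant would enjoy conjugation between the oxygen lone pairs and its internal alkene. It judged that a terminal alkene would be less stable than a disubstituted one. It expected these losses to outweigh the stabilisation of boron by an oxygen on the same carbon, which should leave the product above the reactant. The forecaster argued that the electron-rich enol ether should help C6 attack boron and so lower the barrier, mistaking C6 for the nucleophilic carbon, which in this enol ether is C4. It expected the unfavourable balance of energies to push the barrier back up.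

Before any figure can be trusted, what does it refer to? Barriers are counted from the reactant at its lowest located minimum; unless something else is named they are given in electronic energy, in the gas phase, at ωB97M-V/def2-TZVP//B3LYP-D3(BJ)/def2-SVP. How high is the saddle point, then? The calculation arrives at a barrier in electronic energy above the reactant at its lowest located minimum at ωB97M-V/def2-TZVP//B3LYP-D3(BJ)/def2-SVP in the gas phase that comes to 15.5 kcal/mol. The blind forecast of 13.0 kcal/mol for the barrier in electronic energy above the reactant at its lowest located minimum at ωB97M-V/def2-TZVP//B3LYP-D3(BJ)/def2-SVP in the gas phase lies 2.5 kcal/mol under the calculated value.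

Is that bare figure the whole answer? Zero-point energy brings a barrier in electronic energy with zero-point energy above the reactant at its lowest located minimum at ωB97M-V/def2-TZVP//B3LYP-D3(BJ)/def2-SVP in the gas phase that comes to 16.5 kcal/mol. Enthalpy brings a barrier in enthalpy above the reactant at its lowest located minimum at ωB97M-V/def2-TZVP//B3LYP-D3(BJ)/def2-SVP in the gas phase that comes to 15.6 kcal/mol. The free energy of activation is the free energy of the saddle point minus that of the reactant. The harmonic treatment yields a barrier in free energy (harmonic, 1 atm) above the reactant at its lowest located minimum at ωB97M-V/def2-TZVP//B3LYP-D3(BJ)/def2-SVP in the gas phase that comes to 18.8 kcal/mol. What of the low modes and the standard state? Their treatment gives a barrier in free energy (low modes after Grimme, 1 M) above the reactant at its lowest located minimum at ωB97M-V/def2-TZVP//B3LYP-D3(BJ)/def2-SVP in the gas phase that comes to 18.0 kcal/mol.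

Does the figure depend on the method applied to the same structures? With the saddle point and the minima on both sides kept as optimised at B3LYP-D3(BJ)/def2-SVP, the barrier in electronic energy above the reactant at its lowest located minimum in the gas phase comes to 17.8 kcal/mol at B3LYP-D3(BJ)/def2-SVP, 17.0 kcal/mol at B3LYP-D3(BJ)/6-31G(d), 19.2 kcal/mol at B3LYP-D3(BJ)/def2-TZVP, 16.9 kcal/mol at ωB97X-D/6-311+G(d,p) and 15.5 kcal/mol at ωB97M-V/def2-TZVP. How far does the larger basis move it from the starting level? Going from B3LYP-D3(BJ)/def2-SVP to B3LYP-D3(BJ)/def2-TZVP//B3LYP-D3(BJ)/def2-SVP, in electronic energy in the gas phase, raises the barrier, counted from the reactant at its lowest located minimum, by 1.4 kcal/mol.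

Does a surrounding medium change the answer? Going from the gas phase to the SMD (solvation model based on density) continuum model of acetonitrile at B3LYP-D3(BJ)/def2-SVP, in electronic energy, moves the barrier, counted from the reactant at its lowest located minimum, by 0.4 kcal/mol, which counts as about the same.

Where does the step lead? The step ends on a reaction energy in electronic energy between the minima at the two ends of the path at ωB97M-V/def2-TZVP//B3LYP-D3(BJ)/def2-SVP in the gas phase that comes to 5.1 kcal/mol. The blind forecast of 2.0 kcal/mol for the reaction energy in electronic energy between the separate, relaxed molecules of the two sides at ωB97M-V/def2-TZVP//B3LYP-D3(BJ)/def2-SVP in the gas phase lies 3.5 kcal/mol under the calculated value.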